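In the reaction `C[C@@:7]12CC[C@@H:5]([N:2]=[N:8]1)[N:4]=[N:9]2>>C[C:7]1=[N:8][N:2]=[CH:5]CC1.[N:4]#[N:9]`, a methyl group sits on C7 and a hydrogen on C5, and each of these two carbons has a methylene group next to it. The two methylene groups are bonded to each other and make one link between C7 and C5. A second link runs from C7 through N8 and N2 to C5, with a double bond between N8 and N2. A third runs from C7 through N9 and N4 to C5, again with a double bond between its two nitrogens. Two bonds break, C7-N9 and N4-C5, and N4 and N9 leave as dinitrogen, where N4-N9 rises to a triple bond. In the same step, C7-N8 and C5-N2 rise to double bonds, and N2-N8 drops to a single bond. The remaining organic molecule has one ring of six atoms. The numbers of 37 reactions of our own computing, each, as drawn, a retro-Diels-Alder loss of dinitrogen from the bridged adduct of an azine and an alkene or allene, stand together on a card (a summary in numbers, counted over reactions of one class) of this reaction's class; they all start from the adduct of 3-methyl-1,2,4,5-tetrazine, pyridazine or a 1,2,4-triazine, and ethene, a monosubstituted alkene, an (E)-1,2-disubstituted alkene, a 1,1-disubstituted alkene or a cyclopropene; they have 9 to 12 non-hydrogen atoms in all. All energies here are electronic, at ωB97M-V/def2-TZVP//B3LYP-D3(BJ)/def2-SVP in the gas phase, and a barrier is measured from the minimum at the reactant end of the path. 10.0 kcal/mol is the card's median barrier, and 8.8 kcal/mol to 11.4 kcal/mol holds eight of ten of its barriers. Tried on its own members, each left out in turn, the median of the others misses the calculated barrier by 0.8 kcal/mol on the mean; 92% of these estimates lie within two kcal/mol. For this reaction the estimate, the median of the other members, is 10.0 kcal/mol. This reaction's calculated barrier is 13.0 kcal/mol. Among the card's barriers this one lies over the upper end of the span that holds eight of ten. The estimate is 3.0 kcal/mol too low; this miss is larger than the card's mean error, 0.8 kcal/mol. For the two breaking bonds the card keeps two counts: one of the shorter and one of the longer in each reaction; at the saddle point, eight of ten of the card's reactions show the shorter breaking bond (N4-C5 here) at 1.79 Å to 1.82 Å; estimate 1.81 Å, calculation 1.80 Å; eight of ten of the card's reactions show the longer breaking bond (C7-N9 here) at 1.81 Å to 1.84 Å; estimate 1.83 Å, calculation 1.83 Å.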